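What changes in the step `C[C@@]1(Cl)C[C@H:4]2[CH:3]=[CH:5][C@@H:2]1[C:8](=O)[O:9]2>>O=[C:8]=[O:9].C[C@@]1(Cl)C[CH:4]=[CH:3][CH:5]=[CH:2]1`, and where does this step stand in its class? The step drawn here, read from left to right, is a retro-Diels-Alder loss of carbon dioxide from the bicyclic adduct of a 2-pyrone and an alkene.

No bond is made between two atoms that were apart in the reactant; the two bonds that break are C2-C8 and C4-O9. C2-C5 rises to a double bond, C3-C4 rises to a double bond, O9-C8 rises to a double bond, and C5-C3 drops to a single bond. The reactant `C[C@@]1(Cl)C[C@H:4]2[CH:3]=[CH:5][C@@H:2]1[C:8](=O)[O:9]2` is a bicycle with C2 and C4 as its bridgehead carbons. Three bridges of two atoms join them: C5 and C3, linked by a double bond; C8 and O9, part of a cyclic ester; and a methylene carbon bonded to a carbon that bears chlorine and a methyl group. C2 carries one hydrogen and is bonded to the chlorine-bearing carbon; C4 carries one hydrogen and is bonded to the methylene carbon. C8 also carries a carbonyl oxygen. Two molecules stand on the product side. One is carbon dioxide, `O=[C:8]=[O:9]`, made up of C8, O9 and that carbonyl oxygen. The other, `C[C@]1(Cl)[CH:2]=[CH:5][CH:3]=[CH:4]C1`, is a six-membered ring holding C2, C5, C3 and C4 in a row between the chlorine-bearing carbon and the methylene carbon.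

One set of geometries, optimised at B3LYP-D3(BJ)/def2-SVP, serves both levels; all energies are electronic energies in the gas phase; reaction energies are differences between the separate, relaxed molecules of the two sides. The reaction energy of this step is -6.0 kcal/mol at M06-2X/def2-TZVP, -4.4 kcal/mol at ωB97M-V/def2-TZVP: a shift of +1.6 kcal/mol. Within the class, over 384 counted steps, the same change of level shifts the reaction energy by +1.8 kcal/mol in the median, by +1.4 kcal/mol to +2.4 kcal/mol in eight of ten; this step is among those counted and lies inside that span. On a further step of the class, the estimate of the reaction energy at ωB97M-V/def2-TZVP is the value at M06-2X/def2-TZVP plus 1.8 kcal/mol, allowing 0.6 kcal/mol, that span's farthest reach from its median; the margin tells how well the one level can stand in for the other in this class, not how accurate either is. Applied to this step, the rule turns -6.0 kcal/mol into -4.2 kcal/mol (plus 1.8 kcal/mol); the calculation at ωB97M-V/def2-TZVP has -4.4 kcal/mol; the difference, 0.2 kcal/mol, is inside the margin.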